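Question: how high is the barrier for the rearrangement `O=[C:8]([C:1]#[N:4])[CH2:3][C:6]#[CH:2]>>O=[C:8]=[C:1]=[N:4][C:6]1=[CH:2][CH2:3]1`, and how much does the number move when the level of theory is changed on the same set of geometries?

The ring in which the bonds change at the saddle point has six atoms: C8, C1, N4, C6, C2 and C3. In the reactant `[CH:2]#[C:6][CH2:3][C:8](=O)[C:1]#[N:4]` the carbonyl carbon C8 carries the cyano group, C1 and N4, on one side and the methylene carbon C3 on the other. C3 in turn carries the alkyne, C6 and C2. To reach the product `O=[C:8]=[C:1]=[N:4][C:6]1=[CH:2][CH2:3]1` three things happen as drawn. C8-C3 breaks, which frees the methylene carbon from the carbonyl carbon. C3-C2 forms, and with C3 and C6 still joined this closes a ring of three carbons. C6-N4 forms, which ties the nitrogen of the former cyano group to that small ring. Around these changes the multiple bonds shift. C8-C1 rises to a double bond. C1-N4, drawn triple in the reactant, is drawn double in the product, and the same holds for C6-C2. The chain of oxygen, C8, C1 and N4 ends up with double bonds throughout.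

The saddle point and the minima on both sides of it were optimised at B3LYP-D3(BJ)/def2-SVP in the gas phase; every other level enters as a single point on those structures. Two questions are open. How high does the saddle point lie above the reactant minimum? How does that height respond to each change of level?

A convention comes before the energies: unless something else is named, an energy here is an electronic energy at B3LYP-D3(BJ)/def2-SVP in the gas phase, and a barrier is counted from the minimum at the reactant end of the path. For the height, the calculation gives a 78.5 kcal/mol barrier in electronic energy above the minimum at the reactant end of the path at B3LYP-D3(BJ)/def2-SVP in the gas phase. For the energy of the whole step, the calculation gives a reaction energy in electronic energy between the minima at the two ends of the path at B3LYP-D3(BJ)/def2-SVP in the gas phase that comes to 52.7 kcal/mol.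

Next comes the level whose name differs only by the missing dispersion term. Here the calculation gives a 79.3 kcal/mol barrier in electronic energy above the minimum at the reactant end of the path at B3LYP/def2-SVP//B3LYP-D3(BJ)/def2-SVP in the gas phase. According to the calculation, going from B3LYP-D3(BJ)/def2-SVP to B3LYP/def2-SVP//B3LYP-D3(BJ)/def2-SVP, in electronic energy in the gas phase, moves the barrier, counted from the minimum at the reactant end of the path, by 0.8 kcal/mol, which counts as about the same. For the whole step it gives a reaction energy in electronic energy between the minima at the two ends of the path at B3LYP/def2-SVP//B3LYP-D3(BJ)/def2-SVP in the gas phase that comes to 52.3 kcal/mol.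

The remaining level has another name in both of its parts. Here the calculation gives an 87.0 kcal/mol barrier in electronic energy above the minimum at the reactant end of the path at ωB97M-V/def2-TZVP//B3LYP-D3(BJ)/def2-SVP in the gas phase, and for the whole step it gives a reaction energy in electronic energy between the minima at the two ends of the path at ωB97M-V/def2-TZVP//B3LYP-D3(BJ)/def2-SVP in the gas phase that comes to 63.1 kcal/mol. Set against the geometry's own level, the calculation finds that going from B3LYP-D3(BJ)/def2-SVP to ωB97M-V/def2-TZVP//B3LYP-D3(BJ)/def2-SVP, in electronic energy in the gas phase, raises the barrier, counted from the minimum at the reactant end of the path, by 8.5 kcal/mol.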